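Let us begin with the bonds that change, read off the structures: `N[c:1]1[n:7][c:4]([OH:2])[cH:9][nH:5]1>>N[C+:1]([N:7]=[C:4]=[CH:9][OH:2])[NH-:5]`. On the left we have a five-membered ring with two nitrogens, an amino group and a hydroxyl group; on the right the ring is open and the chain is drawn with a cumulated unit and separated formal charges. O2-C9 forms, while C4-O2 breaks and C9-N5 breaks.

The IAO charges on the labelled atoms, at B3LYP-D3(BJ)/def2-SVP, in e, each at the reactant end of the path, at the transition state and at the product end: O2 -0.47, -0.38, -0.48; C4 0.27, 0.36, 0.20; N7 -0.43, -0.36, -0.26; C1 0.30, 0.36, 0.35; N5 -0.26, -0.55, -0.52; C9 -0.21, -0.24, -0.07.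

N5 is the ring nitrogen that carries a hydrogen on the left, bonded to C1 and to C9, and on the right it is drawn with the negative formal charge. In the calculation, on the way to the transition state N5 has become more negative by 0.29 e: the largest such shift among the labelled atoms. Of the whole shift in charge on the labelled atoms about half lies before the transition state.

Once more in the order reactant end of the path, transition state, product end, the bonds that change have these Wiberg orders (IAO basis, at B3LYP-D3(BJ)/def2-SVP): O2-C9 0.09, 0.66, 1.02; C4-O2 1.06, 0.66, 0.08; C9-N5 1.11, 0.03, 0.00; N7-C4 1.24, 1.75, 1.99; C1-N7 1.46, 1.02, 0.98; C1-N5 1.24, 1.74, 1.77.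

C9-N5 is the ring bond whose breaking opens the ring, and C4-O2 holds the hydroxyl group on its original carbon, next to C9. For these bonds we read that at the transition state C9-N5, which breaks, has gone through 98% of its change in bond order, the most among the bonds that form or break, and C4-O2, which breaks, through 41%, the least. Over the bonds that form or break (O2-C9, C4-O2 and C9-N5), and not over those that only change their order, the synchronicity at the transition state comes to 0.77; at 1 all of them would have gone through the same share of their change in bond order.

N5 keeps its neighbour C1, the carbon that bears the amino group. The Wiberg orders of an atom's own changing bonds, summed at the reactant end of the path, then at the transition state, then at the product end: N5 (C9-N5 and C1-N5): 2.35, 1.77, 1.77, with a value at the transition state that is neither its lowest nor its highest by as much as 0.10.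

With the hydroxyl oxygen O2 passing from one carbon to the next while the ring opens at N5, the computed path has a barrier in electronic energy above the minimum at the reactant end of the path at ωB97M-V/def2-TZVP//B3LYP-D3(BJ)/def2-SVP in the gas phase that comes to 99.8 kcal/mol.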